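Take the drawing and read off the groups at the reacting atoms: `CC(C)(C)[N+:4](=[CH2:5])[O-:6].CO[C:9]#[CH:8]>>CO[C:9]1=[CH:8][CH2:5][N:4](C(C)(C)C)[O:6]1`. The step drawn here, read from left to right, is a 1,3-dipolar cycloaddition of a nitrone to an alkyne.

What sits on the nitrone, `[CH2:5]=[N+:4]([O-:6])C(C)(C)C`? N4 carries a tert-butyl group and the formal positive charge. O6 is bonded to N4 alone and carries the formal negative charge. C5 is a methylene end, double-bonded to N4, with two hydrogens on it.

Now the alkyne, `[CH:8]#[C:9]OC`. C9 bears a methoxy group through that group's oxygen, C8 bears one hydrogen, and the two carbons share a triple bond. You are looking at an alkyne with two different ends, and the nitrone offers two reacting ends of its own, C5 and O6.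

Which end meets which? As drawn, C5 goes to C8, the carbon with the hydrogen, and O6 goes to C9, the carbon with the methoxy group. How many bonds form? Two: C5-C8 forms and O6-C9 forms, in the same step.

What happens to the bonds already there? C5-N4 drops to a single bond. C8-C9, drawn triple in the alkyne, is drawn double in the product. N4-O6 is drawn single on both sides of the arrow.

And what is new in the product, `CO[C:9]1=[CH:8][CH2:5][N:4](C(C)(C)C)[O:6]1`? The two new bonds close a five-membered ring, and the formal charges on N4 and O6 are gone. C9 now bears the methoxy group and O6, C8 keeps its hydrogen, and C5 is a methylene group bonded to N4 and C8.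

Counted from the separated molecules: electronic energies, gas phase, geometries from B3LYP-D3(BJ)/def2-SVP throughout. This step's barrier reads 12.0 kcal/mol at M06-2X/def2-TZVP and 10.9 kcal/mol at ωB97M-V/def2-TZVP, a move by -1.1 kcal/mol. That move has a median of -1.2 kcal/mol in its class (194 steps computed alike) and runs from -1.9 kcal/mol to -0.8 kcal/mol in eight of ten: this step lies inside that span. For a next step of this class computed alike: add the class's median to the barrier at M06-2X/def2-TZVP and allow for 0.7 kcal/mol: so near the sum came to the barrier at ωB97M-V/def2-TZVP in eight of ten or more of these steps. Held against this step: the sum, 10.8 kcal/mol, lies 0.1 kcal/mol from the barrier at ωB97M-V/def2-TZVP, 10.9 kcal/mol: inside the allowance.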